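Which bonds have to be made and broken in `CC[C:3]#[N+:2][O-:8].CS[CH:1]=[CH2:9]>>CC[C:3]1=[N:2][O:8][CH2:9][C@@H:1]1SC`, and how high is the barrier?

Start with the bonds. Two new bonds form: C3-C1 and O8-C9. Nothing is cut apart as drawn, for every pair of atoms bonded on the left is still bonded on the right. The change in the old bonds lies in their multiplicity. C3-N2 is drawn as a triple bond on the left and as a double bond on the right, and C1-C9 drops to a single bond. N2-O8 is drawn as a single bond on both sides, with a formal plus on N2 and a formal minus on O8 on the left, and neither charge on the right.

Now look at the partners. The one on the left is a nitrile oxide: an ethyl group on C3, C3 bonded to N2, and N2 bonded to O8. Its two ends, C3 and O8, are the atoms that take new partners, and N2 in the middle takes none. The other is a vinyl sulfide: a methylthio group on C1, and C9 as a bare methylene end. The drawing says which end meets which: C3 meets C1, the carbon with the sulfur, and O8 meets C9. C3-C1 and O8-C9 form in the same step, and at the transition state the reacting atoms form a ring of five atoms.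

Read the product round its ring: C3, N2, O8, C9, C1 and back to C3, a five-membered ring with no formal charges. The ethyl group stays on C3. C1 keeps its sulfur and its hydrogen and now has four different neighbours: hydrogen, sulfur, C3 and C9. The drawing gives it one configuration. O8 links N2 to C9.

That leaves the height of the barrier, and that takes a calculation.

Each number in a solvent rests on single points at the gas-phase geometries, in electronic energy at B3LYP-D3(BJ)/def2-SVP, and is set against the gas phase; the barrier is counted from the complex of the two partners; up to 0.5 kcal/mol counts as about the same. The calculation finds a barrier of 19.7 kcal/mol in the gas phase for this step. In acetonitrile the barrier moves 0.0 (conductor-like model) and 0.0 (SMD), in toluene 0.0 and up 0.3, in kcal/mol: all four lie within 0.5 and count as about the same as in the gas phase. Charges are IAO charges. The labelled atoms are C1 and C9 of the vinyl group and C3, N2 and O8 of the other partner, and the bonds that change at them are C3-C1 and O8-C9, which form, C3-N2, which goes from triple to double, and C1-C9, which drops to a single bond. The labelled atoms bear 0.21 e less charge, whatever its sign, at the transition state than at the reactant end of the path. Take the 7,221 steps computed alike whose labelled atoms bear over 0.10 e less charge, signs aside, at the transition state: in every 100 of them acetonitrile in the conductor-like model lowers the barrier in 31, leaves it about the same in 37 and raises it in 32; this step is among the 37 with about the same barrier; in SMD acetonitrile leaves this step's barrier about the same.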